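Which bonds have to be made and which broken in `C/[N:1]=[CH:3]/[CH-:4][N+:9]#[C:5]c1ccc(Br)cc1>>C[n:1]1[cH:3][cH:4][n:9][c:5]1-c1ccc(Br)cc1`? C5-N1 is the one bond drawn as forming, and the drawing breaks nothing outright. That is a thin account, though, and a sceptic reads on along the chain. It runs N1, C3, C4, N9, C5, so its two ends meet when C5-N1 closes. On the left, C5-N9 is a triple bond, C3-N1 a double bond and C4-C3 a single bond, and on the right all three are ring bonds. The product holds a five-membered ring. What sits on the reacting atoms? N1 carries the methyl group, and C5 carries the bromophenyl ring. In the reactant, C4 bears the formal negative charge and N9 the formal positive one, and the product bears formal charges nowhere.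

As drawn, from left to right, this step is a ring closure of a C-imidoyl nitrile ylide to an imidazole.

Three things have to be known about the transition state. How close are the chain ends? How much of the new bond exists there? What has happened along the rest of the chain? The distance comes straight from the optimised structure, which has C5-N1 at 2.64 Å at the transition state, to be read against C5-N1 at 1.38 Å at the product end of the path.

A distance alone leaves open how much bonding is present, and that needs a measure. Here the charges are IAO charges and the bond orders are of Wiberg's kind, in the IAO basis, at B3LYP-D3(BJ)/def2-SVP. By that measure, C5-N1 stands at 8% of its change in bond order at the transition state, and the saddle point carries a bond order of 0.16 for C5-N1. What of the three chain bonds? The calculation finds a bond order of 1.22 for C4-C3, a bond order of 2.18 for C5-N9 and a bond order of 1.71 for C3-N1. So where between the two ends does this point lie? The answer is plain: this is an early transition state.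

Has charge moved at the two atoms that are joining? For the nitrogen end, the calculation has N1 with a charge of -0.34 e at the reactant end of the path, set beside N1 with a charge of -0.34 e at the transition state. The carbon end comes out with C5 with a charge of 0.15 e at the reactant end of the path, set beside C5 with a charge of 0.19 e at the transition state.

Only now is it fair to ask for energies, and their terms have to be fixed beforehand. For these, the setting, unless another is named: electronic energy, ωB97M-V/def2-TZVP//B3LYP-D3(BJ)/def2-SVP, the gas phase, with a barrier measured from the minimum at the reactant end of the path. How high is the climb to the saddle point? Reaching it takes a 0.8 kcal/mol barrier at ωB97M-V/def2-TZVP//B3LYP-D3(BJ)/def2-SVP in the gas phase, in electronic energy, above the minimum at the reactant end of the path. And where does the step end, once the ring has closed? It ends with a reaction energy of -68.0 kcal/mol at ωB97M-V/def2-TZVP//B3LYP-D3(BJ)/def2-SVP in the gas phase, in electronic energy, between the minima at the two ends of the path.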